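`COC(=O)C[N+:2]([BH-:7](C)C)=[CH2:3]>>COC(=O)C[N:2]([B:7](C)C)[CH3:3]`

`CC(=O)OC[N+:2]([BH-:7](C)C)=[CH2:3]>>CC(=O)OC[N:2]([B:7](C)C)[CH3:3]`

Read from left to right, both reactions drawn here are of one class: each is a hydride shift from boron to carbon in the Lewis adduct of a borane and an imine.

The single change between the two structures is the group on N2: (methoxycarbonyl)methyl in the (methoxycarbonyl)methyl member, acetoxymethyl in the acetoxymethyl member. Each group is joined to N2 through a methylene carbon. In the (methoxycarbonyl)methyl member that carbon bears the carbonyl carbon of a methyl ester; in the acetoxymethyl member it bears the singly bonded oxygen of an acetyl ester. Each reactant has a positively charged N2, doubly bonded to the methylene end C3 and singly bonded to B7. B7 carries a formal negative charge, two methyl groups and the hydrogen H7. In both reactions H7-C3 forms and B7-H7 breaks, and N2-C3 drops to a single bond. The varied group stands directly on N2, one end of that bond and the atom that links C3 to B7. C3 ends as a methyl group on N2. Each product is a neutral aminoborane: N2 carries that new methyl group, the varied group and B7, and B7 carries its two methyl groups and no hydrogen.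

At 1.0 kcal/mol or less a gap counts as too close to call; the zero of both barriers is the reactant at its lowest located minimum; all barriers here come from one level, B3LYP-D3(BJ)/def2-SVP, in the gas phase; the geometries come from B3LYP-D3(BJ)/def2-SVP for both kinds of energy, the harmonic frequencies from the same level; for the free energies every molecule counts as an ideal gas at 1 atm and 298.15 K.

In electronic energy the barrier is 27.3 kcal/mol for the (methoxycarbonyl)methyl member and 25.4 kcal/mol for the acetoxymethyl member, a gap of 1.9 kcal/mol with the acetoxymethyl member as the lower.

The (methoxycarbonyl)methyl member comes to a barrier of 25.8 kcal/mol in free energy, the acetoxymethyl member to one of 25.6 kcal/mol; the gap, 0.2 kcal/mol, is too close to call.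

The barriers move by -1.5 kcal/mol for the (methoxycarbonyl)methyl member and by +0.2 kcal/mol for the acetoxymethyl member between electronic energy and free energy; the gap, the acetoxymethyl member's barrier less the (methoxycarbonyl)methyl member's, goes from -1.9 kcal/mol to -0.2 kcal/mol: a move of 1.7 kcal/mol.

With 130 pairs of 95 reactions of this class counted, a barrier's move has a median size of 0.8 kcal/mol, a gap's move one of 0.6 kcal/mol, and eight of ten gaps move by no more than 1.3 kcal/mol; 83 of the pairs have a gap that is called in electronic energy: in free energy the order is kept in 74 of these, turned round in none and too close to call in 9; this pair is one of those counted.

As for a further pair of this class, take the gap in electronic energy as the estimate of the gap in free energy, usually to within 1.3 kcal/mol; a single barrier moves further, though by less than twice as much: 0.8 kcal/mol in the median against 0.6 kcal/mol; how true the harmonic treatment is lies outside these numbers.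

This pair's gap moves by 1.7 kcal/mol, beyond the allowance of 1.3 kcal/mol; the order of the two is called in electronic energy and too close to call in free energy.

How often such an estimate holds was counted on some computed cases of the class; for further cases it may hold less often.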